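Look at this step with me: `O/[CH:8]=[N:1]\C[CH2:3][OH:9]>>O[CH:8]([N:1]1C[CH2:3]1)[OH:9]`. Seeing only these structures, the forecaster pictured one concerted rearrangement, a four-centre arrangement of C3, N1, C8 and O9.

What can you read off the drawing yourself? On the left stands an open chain: C8 carries one hydroxyl group and a double bond to N1, a methylene carbon links N1 to C3, and C3 carries O9 as the second hydroxyl group. On the right, N1, that methylene carbon and C3 make up a three-membered ring, and C8 carries both hydroxyl groups. So C3-N1 forms, C8-O9 forms, C3-O9 breaks, and C8-N1 drops to a single bond.

How high would the forecaster set the barrier? The forecaster reasoned that a four-centre transfer of a saturated carbon between heteroatoms would be poorly stabilised, since the orbitals could not line up well. The forecaster argued that closing the small ring would add to the cost. The forecaster reasoned that the hydroxyl group on C8 would help the oxygen approach and that the nitrogen lone pair would help bind C3. The forecaster thought that nothing would delocalise the moving electrons, so the barrier should stand above those of typical polar additions.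

And the look of the transition state? The forecaster judged that the step should be clearly uphill. The forecaster concluded that such a step should have a late transition state, with the new bonds already substantially formed and the breaking carbon-oxygen bond stretched.

And the two new bonds? The forecaster expected C3-N1 to be tighter than a loose contact yet short of a normal ring bond. The forecaster expected C8-O9 to be the shorter of the two, since the oxygen should add to an already electrophilic carbon and lead the motion.

Now take the numbers one at a time, and keep the drawing in front of you. Barriers are counted from the minimum at the reactant end of the path; unless something else is named they are given in electronic energy, in the gas phase, at ωB97M-V/def2-TZVP//B3LYP-D3(BJ)/def2-SVP. What does the climb cost? In the calculation, the barrier in electronic energy above the minimum at the reactant end of the path in the gas phase, always with the saddle point and the minima on both sides as optimised at B3LYP-D3(BJ)/def2-SVP, comes to 85.1 kcal/mol at B3LYP-D3(BJ)/def2-SVP, 86.0 kcal/mol at M06-2X/def2-TZVP and 82.6 kcal/mol at ωB97M-V/def2-TZVP. The blind forecast of 58.0 kcal/mol for the barrier in electronic energy above the minimum at the reactant end of the path at ωB97M-V/def2-TZVP//B3LYP-D3(BJ)/def2-SVP in the gas phase was 24.6 kcal/mol too low.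

Turn to the geometry, beginning with the ring bond. The optimised structure has C3-N1 measuring 2.23 Å at the transition state, set against C3-N1 measuring 1.46 Å at the product end of the path. The blind forecast of 1.98 Å for C3-N1 at the transition state was 0.25 Å too short.

What about the new bond at C8? Here you read C8-O9 measuring 1.50 Å, set against C8-O9 measuring 1.40 Å at the product end of the path. The blind forecast of 1.85 Å for C8-O9 at the transition state was 0.35 Å too long.

The bond that breaks comes next, with C3-O9 measuring 1.43 Å at the reactant end of the path and then C3-O9 measuring 2.09 Å at the transition state. Compare it with its partner at O9: C3-O9 at the transition state, 2.09 Å, is longer than C8-O9, 1.50 Å.

Is this a true saddle point? The optimised structure has a single imaginary frequency of 504i cm-1. What moves in that mode? Of the stretching of the three forming and breaking bonds in the imaginary mode, C3-O9 makes up 76%.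

For the next question you need a scale. Bond orders are Wiberg bond orders in the IAO basis and charges are IAO charges, at B3LYP-D3(BJ)/def2-SVP. Start with the atom that changes partners: on O9 you find a charge of -0.51 e on O9 at the reactant end of the path and then a charge of -0.45 e on O9 at the transition state. The carbon it departs from, C3, carries a charge of -0.04 e on C3 at the reactant end of the path and then a charge of -0.08 e on C3 at the transition state.

Back to the bonds on your page. Three of them carry the exchange of partners, and the calculation has C3-N1 with a bond order of 0.37, C8-O9 with a bond order of 0.79 and C3-O9 with a bond order of 0.38. Beside them stands C8-N1 with a bond order of 1.22.

How far has each bond come along its own change? C3-N1 stands at 37% of its change in bond order. C3-O9 stands at 60% of its change in bond order, and C8-O9 stands at 81% of its change in bond order. And the sequence? Along the path the bonds change in one stage, and along the path C8-O9 changes before C3-N1. On average the three forming and breaking bonds stand at 59% of their change in bond order at the transition state. The blind forecast that the transition state would be late does not hold: the transition state is central.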